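Notes to self on the four-ring closure of `CN=C=O` with `O=CO`, written out as `C[N:6]=[C:8]=O.O[CH:1]=[O:9]>>C[N:6]1[C:8](=O)[O:9][C@@H:1]1O`.

What sits where, read off the drawings. N6 carries a methyl group and is double-bonded to C8. C8 has a second double bond, to an oxygen that stays on it as a carbonyl in `C[N:6]1[C:8](=O)[O:9][C@@H:1]1O`. On the acid side, C1 carries one hydrogen and a hydroxyl group, and it is double-bonded to O9. In the product the ring atoms are N6, C8, O9 and C1, four in all. N6-C1 forms and C8-O9 forms. C1-O9 drops to a single bond, and N6-C8 drops to a single bond. Nothing is cut completely, and the hydroxyl group remains on C1 as a substituent.

What would one say from the structures alone? The forecaster reasoned that O9 is the nucleophilic site of the acid and that C8 is strongly electrophilic. It expected O9 to attack C8 at the start, with charge expected to shift toward N6. The forecaster thought that N6 would then swing over to C1, with the hydroxyl group expected to steady positive character there. From this the forecaster concluded that the path would run in two stages through a single saddle: attack, then ring closure. The forecaster judged that one new bond would be weakly developed at the saddle and the other partway made, so it expected a central transition state. On the height, the forecaster argued that the small ring, the poor carbonyl partner and the loss of the cumulated double bonds should cost energy, while the polar character should give some of it back.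

Conventions to keep in mind for everything below: unless something else is named, an energy here is an electronic energy at B3LYP-D3(BJ)/def2-SVP in the gas phase, and a barrier is counted from the complex of the two partners. Also, by bond order is meant the Wiberg bond order in the IAO basis, by charge the IAO charge.

Now along the path, from the reactant end. The things to watch are the two gaps across the ring that is to be. On the way up, at 23% of the stretch of the path in which the bonds change the electronic energy at B3LYP-D3(BJ)/def2-SVP in the gas phase is 28.2 kcal/mol above the complex of the two partners, with N6-C1 at 2.18 Å (bond order 0.12), C8-O9 at 1.99 Å (0.17).

How high is the top? The calculation gives a barrier of 34.4 kcal/mol in electronic energy above the complex of the two partners at B3LYP-D3(BJ)/def2-SVP in the gas phase. A single point on the same geometry gives a barrier of 33.7 kcal/mol in electronic energy above the complex of the two partners at ωB97M-V/def2-TZVP//B3LYP-D3(BJ)/def2-SVP in the gas phase. On the height, the blind forecast of 34.0 kcal/mol for the barrier in electronic energy above the complex of the two partners at B3LYP-D3(BJ)/def2-SVP in the gas phase came out 0.4 kcal/mol too low, which counts as a hit.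

Where does the top lie along the bond changes? The calculation's answer is that the transition state lies at 43% of the stretch of the path in which the bonds change. On the position: the blind forecast that the transition state would be central does not hold: judged by how far the bond changes have come, the transition state is early.

Which of the two new bonds goes when? For the nitrogen-carbon contact, N6-C1 is half changed at 54% of the stretch of the path in which the bonds change. For the carbon-oxygen contact, C8-O9 is half changed at 48% of that stretch. On the sequence: the blind forecast that C8-O9 would change before N6-C1 along the path has the numbers leaning its way: they put C8-O9 ahead, though not by enough on every measure for a firm call.

Next, the product end, where the same two distances are worth checking against ordinary ring bonds. There, at 98% of the stretch of the path in which the bonds change the electronic energy at B3LYP-D3(BJ)/def2-SVP in the gas phase is 10.6 kcal/mol above the complex of the two partners, with N6-C1 at 1.53 Å (bond order 0.89), C8-O9 at 1.40 Å (0.92).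

That leaves the overall form of the path: the blind forecast that the path would run in two stages does not hold: the path runs in one stage.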